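Start with the drawing: `CO[CH2:6][CH2:9][O:4][CH:1]=[O:3]>>CO[CH:6]=[CH2:9].[O:4]=[CH:1][OH:3]`. On the left sits a formate ester of a two-carbon chain, and the other end of that chain carries a methoxy group. C1 is the formyl carbon: it bears one hydrogen, a double bond to O3 and a single bond to O4. O4 is the ester oxygen, and it links C1 to the methylene carbon C9. Next to C9 stands C6, a second methylene carbon, which carries the methoxy oxygen and two hydrogens, one of them named H6.

Now read across the arrow. On the right stand two molecules, methyl vinyl ether and formic acid. To get from one side to the other, H6 has to leave C6 and land on O3, so H6-O3 forms and H6-C6 breaks. C9-O4 breaks as well, and that parts the chain from the formyl group. C6-C9 rises to a double bond. O4-C1 rises to a double bond and C1-O3 drops to a single bond, so the old carbonyl oxygen O3 ends up as the hydroxyl oxygen of the acid and O4 as its carbonyl oxygen. The hydrogen that moves comes from the carbon bearing the methoxy group, and the carbon that loses the ester oxygen is its neighbour C9. At the saddle point the reacting atoms H6, C6, C9, O4, C1 and O3 form a ring of six atoms.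

How high is the barrier to this reshuffling? Each number in a solvent rests on single points at the gas-phase geometries, in electronic energy at B3LYP-D3(BJ)/def2-SVP, and is set against the gas phase; the barrier is counted from the minimum at the reactant end of the path; up to 0.5 kcal/mol counts as about the same. For this loss of formic acid from the ester, the calculation gives a barrier of 50.0 kcal/mol in the gas phase. The methoxy group on C6 stays in place through the step and is carried over into the vinyl ether. In the conductor-like model acetonitrile lowers the barrier by 0.1 kcal/mol and toluene lowers it by 0.1 kcal/mol: both count as about the same as in the gas phase. In SMD acetonitrile raises the barrier by 0.1 kcal/mol and toluene raises it by 0.2 kcal/mol: both count as about the same as in the gas phase. The formyl hydrogen stays on C1 and becomes the hydrogen on carbon in the acid. Which of the two continuum models is used, the conductor-like one or SMD, moves the barrier by no more than 0.5 kcal/mol for either solvent. The charges are IAO charges. The named atoms as drawn are H6, C6, C9, O4, C1 and O3, that is the moving hydrogen, the two chain carbons, the ester oxygen, the formyl carbon and the carbonyl oxygen, and the bonds that change at them are H6-O3, H6-C6, C9-O4, C6-C9, O4-C1 and C1-O3. At the transition state the named atoms bear 0.39 e more charge, signs aside, than at the reactant end of the path. Take 100 steps computed alike whose named atoms bear over 0.10 e more charge, signs aside, at the transition state: acetonitrile in the conductor-like model lowers the barrier in 64 of them, leaves it about the same in 20 and raises it in 16; this step is among the 20 with about the same barrier; in SMD acetonitrile leaves this step's barrier about the same.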